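Cyclobutyl member, then isopropyl member, as drawn: `C1CC1[NH2+:3][BH3-:6].C1CC([N:8]=[CH2:4])C1>>C1CC1[NH:3][BH2:6].C1CC([NH:8][CH3:4])C1` and `C1CC1[NH2+:3][BH3-:6].CC(C)[N:8]=[CH2:4]>>C1CC1[NH:3][BH2:6].CC(C)[NH:8][CH3:4]`.

The pair shown is made of two reactions of a single class: from left to right as drawn, a transfer of two hydrogens from an amine borane to an imine each time.

One swap separates them: the group on N8 is a cyclobutyl ring in the cyclobutyl member and an isopropyl group in the isopropyl member. Left-hand side of each: the amine borane `[BH3-:6][NH2+:3]C1CC1`, with a positive charge on N3, which holds H3 and the cyclopropyl ring, and a negative charge on B6, which holds H6. Its partner is an imine with a methylene end C4 double-bonded to N8: `[CH2:4]=[N:8]C1CCC1` in the cyclobutyl member, `[CH2:4]=[N:8]C(C)C` in the isopropyl member. Right-hand side of each: the uncharged `[BH2:6][NH:3]C1CC1`, plus an amine: `[CH3:4][NH:8]C1CCC1` in the cyclobutyl member, `[CH3:4][NH:8]C(C)C` in the isopropyl member. For both members, H3-N8 and H6-C4 form, H3-N3 and B6-H6 break, and C4-N8 drops to a single bond. Where the varied group sits: on the left-hand side, one of its carbons is bonded directly to N8, an atom whose bonds change, and its remaining carbons are further off. On the right-hand side it stays on N8, now an amine nitrogen holding the former H3 and C4. The boron-bearing molecules carry none of it.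

Reaction energies are ranked with their signs, the more negative being the lower, and not ranked at 1.0 kcal/mol or less apart; the same structures, those optimised in the gas phase, are used in both media; for both members the reaction energy is taken between the separate, relaxed molecules of the two sides, right-hand side less left-hand side; what is compared throughout is the electronic reaction energy at B3LYP-D3(BJ)/def2-SVP.

The cyclobutyl member's reaction energy in the gas phase amounts to -30.6 kcal/mol, the isopropyl member's to -29.7 kcal/mol; the two differ by 0.9 kcal/mol: too close to call.

Taken in a conductor-like polarizable continuum model of acetonitrile, the reaction energy is -22.6 kcal/mol in the cyclobutyl member's case and -21.5 kcal/mol in the isopropyl member's: the cyclobutyl member is lower in reaction energy by 1.1 kcal/mol.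

On paper, the isopropyl member's reaction forwards and the cyclobutyl member's backwards add up to an exchange, whose energy is the isopropyl member's reaction energy less the cyclobutyl member's.

As the medium changes, the cyclobutyl member's reaction energy shifts by +8.0 kcal/mol, the isopropyl member's by +8.2 kcal/mol; the difference between the two changes by 0.2 kcal/mol, from +0.9 kcal/mol to +1.1 kcal/mol.

From 125 reactions of this class 151 pairs were formed and counted: a pair's difference changes by a median of 0.5 kcal/mol, against 10.8 kcal/mol for a reaction energy alone, both as sizes; in eight pairs out of ten the change is 1.1 kcal/mol or less; for the 95 pairs that can be ranked in the gas phase, the ranking in the conductor-like model of acetonitrile is the same in 91, reversed in none and too close to call in 4; this pair was itself counted.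

If a further pair from the class is to be judged, the difference in the gas phase serves as the estimate in the conductor-like model of acetonitrile, to within 1.1 kcal/mol eight times out of ten; in 91 of the 95 ranked pairs the lower member stays the same; for a single reaction energy the median shift is 10.8 kcal/mol, two times the difference's 0.5 kcal/mol or more; whether the continuum model is right in itself, these counts do not say.

The rule, applied to this pair, misses by 0.2 kcal/mol, within the 1.1 kcal/mol allowed; in the gas phase no lower member can be named, while in the conductor-like model of acetonitrile the cyclobutyl member lies lower.

How often such an estimate holds was counted on some computed cases of the class; for further cases it may hold less often.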